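How high is the barrier in `C[c:6]1[n:10][n:8][cH:2][n:7][n:4]1.c1csc([C:5]#[CH:11])c1>>C[C@:6]12[N:10]=[N:8][C@H:2]([N:7]=[N:4]1)[C:5](c1cccs1)=[CH:11]2`, and what does its transition state look like?

Good question, and we can take it slowly. At first sight of these structures the forecaster reasoned that the substituents would set how unevenly the two new bonds grow. Let us see what it was looking at. The step drawn here, read from left to right, is a Diels-Alder reaction of an azine with an alkyne. Partner A is `C[c:6]1[n:10][n:8][cH:2][n:7][n:4]1`, which bears C2, N4, C6, N7, N8 and N10, and partner B is `[CH:11]#[C:5]c1cccs1`, which bears C5 and C11.

Partner A is a six-membered ring with four nitrogen atoms. On that ring, C2 carries only a hydrogen and C6 carries a methyl group. In partner B, C5 carries the thiophene ring and C11 is the terminal carbon of the alkyne. Two bonds form, C6-C11 and C2-C5. In the product, C6 and C2 are linked by three bridges of two atoms each: N10 and N8, N4 and N7, C11 and C5. As drawn there, N4-N7, N10-N8 and C11-C5 are double bonds, while C6-N4, C6-N10, N7-C2 and N8-C2 are single bonds.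

Now follow the forecaster's reasoning. The forecaster judged C2 to be the more electrophilic ring carbon. It thought the methyl group on C6 would donate weakly. It reasoned that the thiophene ring could stabilize partial positive charge at C5. It concluded that the terminal carbon C11 should be the more nucleophilic end and should engage first. The forecaster expected C6-C11 to be the more advanced of the two bonds at the transition state. It also expected C6-C11 to be clearly shorter than C2-C5.

The barrier came next. The forecaster reasoned that an alkyne should react less readily than an alkene with this kind of ring. It thought the methyl group would slightly raise the acceptor orbital of the ring, and that the thienyl group would make the alkyne a reasonable donor. The forecaster inferred a single figure for the barrier from these effects. The forecaster expected a central transition state, with forming bonds neither very long nor close to their product values.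

Now let us open the calculation and walk along the path. The path has a single stage. Its saddle point has a single imaginary frequency of 486i cm-1. The optimised structure there has C6-C11 at 2.02 Å at the transition state: the forecast of 2.22 Å for C6-C11 proved 0.20 Å too long. The same saddle point holds C2-C5 at 2.37 Å. The forecast of 2.38 Å for C2-C5 proved 0.01 Å too long, which counts as a hit. For scale, the path ends with C6-C11 at 1.49 Å at the product end of the path and C2-C5 at 1.50 Å.

How far have these bonds come, and what has happened to the rest of the ring? Charges are IAO charges and bond orders are Wiberg bond orders in the IAO basis, at B3LYP-D3(BJ)/def2-SVP. The bond order of C6-C11 at the transition state, 0.42, is larger than that of C2-C5, 0.22. Among the nitrogen-nitrogen bonds, the saddle point carries a bond order of 1.58 for N4-N7 at the transition state and a bond order of 1.58 for N10-N8. Around the methyl-bearing carbon the ring has a bond order of 1.19 for C6-N4 and a bond order of 1.19 for C6-N10. Around the hydrogen-bearing carbon it has a bond order of 1.29 for N7-C2 and a bond order of 1.30 for N8-C2. The alkyne unit has a bond order of 2.38 for C11-C5.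

Look next at the charge on each molecule: partner B has given up 0.11 e of charge at the transition state, and partner A has taken up 0.11 e of charge at the transition state. The imaginary mode adds its own detail: of the stretching of the two forming bonds in the imaginary mode, C6-C11 makes up 71%. Along the path C6-C11 changes before C2-C5. In terms of progress, C6-C11 has made 40% of its change in bond order at the transition state, and C2-C5 has made 22% of its change in bond order. On average the two forming bonds stand at 31% of their change in bond order. The blind forecast that the transition state would be central does not hold: the transition state is early.

That leaves the energy, the first thing you asked about. Unless something else is named, barriers are counted from the complex of the two partners and given in electronic energy, in the gas phase, at ωB97M-V/def2-TZVP//B3LYP-D3(BJ)/def2-SVP. Over the whole step the calculation arrives at a reaction energy of -33.6 kcal/mol at ωB97M-V/def2-TZVP//B3LYP-D3(BJ)/def2-SVP in the gas phase, in electronic energy, between the minima at the two ends of the path. Now the climb to the saddle point, one functional after another. With the saddle point and the minima on both sides kept as optimised at B3LYP-D3(BJ)/def2-SVP, the barrier in electronic energy above the complex of the two partners in the gas phase comes to 21.8 kcal/mol at B3LYP-D3(BJ)/def2-SVP, 24.4 kcal/mol at M06-2X/6-311+G(d,p), 18.4 kcal/mol at PBE0-D3(BJ)/def2-TZVP, 25.8 kcal/mol at ωB97X-D/6-311+G(d,p) and 24.7 kcal/mol at ωB97M-V/def2-TZVP. The blind forecast of 23.0 kcal/mol for the barrier in electronic energy above the complex of the two partners at ωB97M-V/def2-TZVP//B3LYP-D3(BJ)/def2-SVP in the gas phase proved 1.7 kcal/mol too low, which counts as a hit.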